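The reaction `CC(C)(C)/[N:9]=[C:7](\C)[CH:6]=[C:3](C)[CH3:8]>>CC(C)(C)[NH:9]/[C:7](C)=[CH:6]\[C:3](C)=[CH2:8]` has one bond to make, H8-N9, and one to break, H8-C8. As drawn, from left to right, this step is a [1,5] sigmatropic shift of hydrogen from a methyl group, cis to the imine carbon and facing the lone pair of nitrogen, to the nitrogen of a 1-azadiene, giving a dienamine. In the reactant `C[C:3]([CH3:8])=[CH:6]/[C:7](C)=[N:9]/C(C)(C)C` the heavy atoms of the reacting chain run N9, C7, C6, C3, C8, with a double bond between N9 and C7, a single bond between C7 and C6, a double bond between C6 and C3, and a single bond between C3 and C8. N9 carries a tert-butyl group and a lone pair, and it bears no hydrogen. C7 carries a methyl group, and C6 carries one hydrogen. C3 carries a methyl group beside C8, and C8 is itself a methyl carbon that bears H8 and two further hydrogens. With the shift of H8, C7-N9 drops to a single bond and C3-C6 drops to a single bond, while C6-C7 rises to a double bond and C8-C3 rises to a double bond. The product `[CH2:8]=[C:3](C)/[CH:6]=[C:7](/C)[NH:9]C(C)(C)C` has N9 bearing the former H8 beside the tert-butyl group and C7, and C8 as a methylene end with two hydrogens. Barriers from the reactant at its lowest located minimum, in electronic energy, in the gas phase, on geometries optimised at B3LYP-D3(BJ)/def2-SVP. +4.0 kcal/mol: by so much this step's barrier moves from B3LYP-D3(BJ)/def2-SVP, 23.1 kcal/mol, to ωB97M-V/def2-TZVP, 27.1 kcal/mol. In its class the 193 steps computed alike have a median move of +4.1 kcal/mol; eight of ten are found in the span from +3.4 kcal/mol to +4.7 kcal/mol: this step lies inside that span. For a next step computed alike expect the barrier at ωB97M-V/def2-TZVP within 0.7 kcal/mol of its barrier at B3LYP-D3(BJ)/def2-SVP plus the class's median: in eight of ten cases or more a counted step stayed within the allowance. Left as it stands, this step's 23.1 kcal/mol at B3LYP-D3(BJ)/def2-SVP lies 4.0 kcal/mol from its barrier at ωB97M-V/def2-TZVP; the sum comes to 27.2 kcal/mol with the median, 0.1 kcal/mol away: within the allowance. The 193 steps counted include this step.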